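Let us start with what the forecaster has on the board and what it lacks. It has the two drawn molecules, the product, the list of bonds that change, and the name of the method; it has no energy, no distance and no bond order from the calculation. To fix the names, partner A is `CC[C:3]1=[CH:4][CH:7]=[CH:1]C1`, which bears C1, C3, C4 and C7, and partner B is `N#C[C:5]#[C:8]C#N`, which bears C5 and C8. Reading the drawing of partner A, we see a ring of five carbons with two double bonds, C3-C4 and C7-C1, joined through C4-C7, and an ethyl group standing on C3. Partner B is a linear chain with a cyano group on either side of the triple bond C5-C8. In the product, C3-C5 forms and C1-C8 forms, C4-C7 rises to a double bond, C5-C8 drops to a double bond, and C3-C4 drops to a single bond, as does C7-C1. The reacting atoms make a ring of six at the transition state.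

Now the reasoning from the structures alone. The forecaster reasoned that the two cyano groups pull down the empty pi orbital of the alkyne, and that the alkyl-bearing diene would be a willing partner for it. It reasoned that the diene is already locked by its ring in the shape needed, so that no conformational price should be paid. From both points the forecaster expected a low barrier. The forecaster thought that trading two pi bonds for two sigma bonds should release much energy, and it concluded that the transition state should therefore be early, with long forming bonds. On the two new bonds, the forecaster argued that the ethyl group should hold back bonding at its own terminus, and that it should push electron density toward the other terminus. Since the cyano groups are identical, the forecaster assumed that any unevenness could come only from the diene. It expected the bond at the unsubstituted end to be the shorter of the two at the saddle point.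

We turn to the optimised saddle point, and we take geometry before energy. At the ethyl-bearing carbon we find a C3-C5 distance of 2.38 Å at the transition state. The forecast of 2.40 Å for C3-C5 came out 0.02 Å too long, which counts as a hit. At the other end of the diene the structure has a C1-C8 distance of 2.19 Å. For this second distance, the forecast of 2.25 Å for C1-C8 came out 0.06 Å too long, which counts as a hit. The vibration that carries the system over the saddle is a single imaginary frequency of 339i cm-1.

Next we ask how far the bonding itself has come, and we need a convention for that: bond orders are Wiberg bond orders in the IAO basis and charges are IAO charges, at B3LYP-D3(BJ)/def2-SVP. In these terms C3-C5 stands at 25% of its change in bond order at the transition state, and C1-C8 stands at 34% of its change in bond order. The average is worth writing on the board as well: on average the two forming bonds stand at 29% of their change in bond order. Within the diene we read a C3-C4 bond order of 1.45, a C4-C7 bond order of 1.39 and a C7-C1 bond order of 1.44. The former triple bond keeps a C5-C8 bond order of 2.17. As to where the saddle point sits on the path, the blind forecast that the transition state would be early holds: the saddle point is early.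

Electrons have also moved between the two molecules: partner A has given up 0.29 e of charge at the transition state. The orbital energies belong beside that number, with a gap of 2.4 eV from the HOMO of partner A to the LUMO of partner B at B3LYP-D3(BJ)/def2-SVP.

Only now the energies, and their convention comes with them: barriers are counted from the separated molecules; unless something else is named they are given in electronic energy, in the gas phase, at ωB97M-V/def2-TZVP//B3LYP-D3(BJ)/def2-SVP. Across the whole reaction we get a reaction energy of -46.0 kcal/mol in electronic energy between the separate, relaxed molecules of the two sides at ωB97M-V/def2-TZVP//B3LYP-D3(BJ)/def2-SVP in the gas phase. At the level of the geometry, the height of the saddle can be taken apart: the 13.3 kcal/mol of electronic energy to distort partner A, the 14.5 kcal/mol of electronic energy to distort partner B and the electronic interaction energy of -23.5 kcal/mol between them add up to the barrier of 4.3 kcal/mol in electronic energy above the separated molecules at B3LYP-D3(BJ)/def2-SVP in the gas phase. The refined energy on that same geometry yields an 8.4 kcal/mol barrier in electronic energy above the separated molecules at ωB97M-V/def2-TZVP//B3LYP-D3(BJ)/def2-SVP in the gas phase. On the height of the saddle, then, the blind forecast of 12.0 kcal/mol for the barrier in electronic energy above the separated molecules at ωB97M-V/def2-TZVP//B3LYP-D3(BJ)/def2-SVP in the gas phase came out 3.6 kcal/mol too high.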